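`Cc1c2c(NCCCc3ccccc3)ncnc2s[c:8]1[C:6](=O)[N:5]1[CH2:1][C@H:9]([C:2](N)=O)[CH2:3][CH2:4][CH2:7]1`

The atoms we watch are C7-C4-C3-C9-C1-N5, the saturated ring at one end of this drawing: `Cc1c2c(NCCCc3ccccc3)ncnc2s[c:8]1[C:6](=O)[N:5]1[CH2:1][C@H:9]([C:2](N)=O)[CH2:3][CH2:4][CH2:7]1`. The step is a piperidine ring moving out of its chair. On the board we mark the carbonyl C6 on N5, the thiophene carbon C8 on C6, and the primary carboxamide attached to C9 through C2. C2 on C9 is equatorial in the starting chair. Behind the coordinates and energies stands the neural network potential OrbMol v2.

The forecaster began at N5, reasoning that the acyl group held this nitrogen nearly flat, which eased the torsions around it and took some strain out of the half-chair-like passage, placing the barrier a little below that of a plain cyclohexane ring. The partial double bond N5-C6 also set the acyl group against the methylenes C1 and C7, and a twist-boat was thought able to relieve part of that strain and bring the end state down. C8 and its neighbouring methyl were judged to keep the aromatic group turned out of the amide plane, yet too far away to affect the pucker much. The carboxamide on C9 was expected to give up its comfortable place for a pseudo-equatorial or isoclinal site at a small steric cost. Its hydrogens were seen reaching across C1 toward the oxygen on C6, and the forecaster allowed that a hydrogen bond in the boat could repay part of the lost chair stability. The chair was suspected of holding some of that contact already, and only a modest gain was credited.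

Now we put the computed path on the board. The potential was built to copy ωB97M-V with def2-TZVPD. A chair lies at the start and a boat-like form at the end. Numbers mean gas-phase electronic energy, measured from the first minimum. From that zero, the path takes a climb of 9.3 kcal/mol to the saddle point. The path began from one starting conformer. Set against the forecast, for the barrier the guess stood at 10.5 kcal/mol, 1.2 kcal/mol too high. Counted from the start, the final form is 3.7 kcal/mol higher. For end minus start the forecast came to 4.0 kcal/mol, 0.3 kcal/mol too high. The profile also gives us a barrier of 5.6 kcal/mol for the way back. Next we write down the geometry. The ring's puckering amplitude moves from 0.57 Å through 0.56 Å in the transition structure to 0.76 Å. The twist about C6-N5 (zero when flat) is about 10° in the transition structure. The angle sum at N5 reads 360° at the transition state, against about 360° in the chair and about 360° in the boat-like form. The other chair lies beyond this step and was left out.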